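`FC(F)(F)[C:5]([CH:9]=[CH2:3])=[CH2:8].NC(=O)[CH:4]=[CH2:7]`

What happens to the barrier of this cycloaddition with acrylamide when the ethyl group on C5 of the diene gives way to a trifluoromethyl group?

Let us take it slowly, starting with the drawings. One diene is `C=CC(=C)C(F)(F)F`, the trifluoromethyl member, and the other is `C=CC(=C)CC`, the ethyl member; both meet `C=CC(N)=O`. Written with labels on the reacting atoms, the trifluoromethyl case is `FC(F)(F)[C:5]([CH:9]=[CH2:3])=[CH2:8].NC(=O)[CH:4]=[CH2:7]>>NC(=O)[C@H:4]1[CH2:3][CH:9]=[C:5](C(F)(F)F)[CH2:8][CH2:7]1`. The varied group sits directly on C5, an inner carbon of the diene, which is bonded to C9 and C8. The amide group sits on C4 of the partner. Two new bonds form, C3-C4 and C8-C7, and a ring closes. C9-C5 rises to a double bond, while C3-C9, C5-C8 and C4-C7 each drop to a single bond. The changed group therefore stands on a reacting atom, and C5 lies next to C8 and two bonds from C3.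

The forecaster reasoned that the carbonyl of acrylamide would drain charge from C4 and C7, and that the diene should give electrons to it. The forecaster argued that the ethyl group should enrich the diene and strengthen the bonding at C3-C4. The trifluoromethyl group was expected to pull density out of the diene, and both partners would then have less to offer each other. The forecaster expected the ethyl member to have the lower barrier. It reasoned that a group on an inner carbon should act more softly than one on a terminal carbon, and it guessed a gap to match.

The level is ωB97M-V/def2-TZVP//B3LYP-D3(BJ)/def2-SVP in the gas phase and the energies are given in electronic energy, unless something else is named; a barrier is counted from the separated molecules. On the order of the two barriers: the blind forecast that the ethyl member would have the lower barrier does not hold: the barrier in electronic energy above the separated molecules at ωB97M-V/def2-TZVP//B3LYP-D3(BJ)/def2-SVP in the gas phase for the ethyl member, 17.3 kcal/mol, is higher than that for the trifluoromethyl member, 14.7 kcal/mol. The blind forecast of 3.0 kcal/mol for the gap by which the ethyl member would lie below the other, both barriers taken in electronic energy above the separated molecules at ωB97M-V/def2-TZVP//B3LYP-D3(BJ)/def2-SVP in the gas phase, came out 5.6 kcal/mol too large. In the calculation, the barrier in electronic energy above the separated molecules at ωB97M-V/def2-TZVP//B3LYP-D3(BJ)/def2-SVP in the gas phase of the trifluoromethyl member lies 2.6 kcal/mol below that of the ethyl member.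

Now turn to the two transition states, bond by bond. C8-C7 forms next to the carbon that carries the changed group, and C3-C4 forms at the other end of the diene. The bond orders are of Wiberg's kind, in the IAO basis, at B3LYP-D3(BJ)/def2-SVP. At those two bonds, the two members are about the same in the mean share of their change in bond order that the two forming bonds have made, the share of its change in bond order that C3-C4 has made, the share of its change in bond order that C8-C7 has made and the synchronicity, all at the transition state. As for the place of the saddle point on the path, the transition state is early in both members.

The products are `NC(=O)[C@H:4]1[CH2:3][CH:9]=[C:5](C(F)(F)F)[CH2:8][CH2:7]1` and `CC[C:5]1=[CH:9][CH2:3][C@H:4](C(N)=O)[CH2:7][CH2:8]1`, each with the ring closed and the group still on C5. Between these and the starting molecules, the reaction energy in electronic energy between the separate, relaxed molecules of the two sides at ωB97M-V/def2-TZVP//B3LYP-D3(BJ)/def2-SVP in the gas phase for the ethyl member, -47.7 kcal/mol, is higher than that for the trifluoromethyl member, -50.6 kcal/mol. To close, look again at the two barriers: the barrier in electronic energy above the separated molecules at B3LYP-D3(BJ)/def2-SVP in the gas phase for the trifluoromethyl member, 8.0 kcal/mol, is lower than that for the ethyl member, 10.7 kcal/mol.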